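`Br[C:7]#[N+:6][O-:9].C[C:2](C)=[S:4]`

Which bonds change when these two molecules join, and how far is this step's reaction energy corrected?

The bonds change in a ring of five reacting atoms, C7, N6, O9, C2 and S4, and the reaction as drawn is `Br[C:7]#[N+:6][O-:9].C[C:2](C)=[S:4]>>C[C:2]1(C)[O:9][N:6]=[C:7](Br)[S:4]1`. The step drawn here, read from left to right, is a 1,3-dipolar cycloaddition of a nitrile oxide to a thiocarbonyl group.

On the left, the first molecule is a nitrile oxide with bromine on C7. Its C7-N6 bond is drawn triple, N6 carries a formal positive charge, and O9 carries a formal negative charge. The second molecule has two methyl groups on C2, and its S4-C2 bond is drawn double. On the right stands one neutral molecule, a five-membered ring of one oxygen, one nitrogen, one sulfur and two carbons. Two bonds form: C7-S4 joins the carbon of the nitrile oxide to the sulfur, and O9-C2 joins the oxygen of the nitrile oxide to the thiocarbonyl carbon. C7-N6 drops to a double bond, and S4-C2 drops to a single bond. The formal charges on N6 and O9 are gone on the product side.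

For both reaction energies the reactant side's energy is taken off the product side's: a difference between the separate, relaxed molecules of the two sides; in this class two molecules become one; the level is B3LYP-D3(BJ)/def2-SVP in the gas phase, for geometries and harmonic frequencies too. A correction of +3.1 kcal/mol leads from this step's reaction energy of -46.4 kcal/mol in electronic energy to -43.3 kcal/mol with zero-point energy. Every vibration keeps some energy even at absolute zero, its zero-point energy; two molecules end as one, so free motion has turned into further vibrations, and the product side holds more zero-point energy. Over 22,029 computed steps of every class in which two molecules become one (up to 28 non-hydrogen atoms), the middle one of the corrections is +4.5 kcal/mol; four in five stay between +3.4 kcal/mol and +5.6 kcal/mol; for a step whose class is not counted, that gives: electronic reaction energy plus 4.5 kcal/mol, margin 1.1 kcal/mol. That count is mostly of cycloadditions, though, and a whole class of any kind can lie outside its margin. Counting this class alone, 71 steps give a median correction of +3.1 kcal/mol, four in five between +2.5 kcal/mol and +4.1 kcal/mol; the step told here stands inside that range. The finer rule puts the reaction energy with zero-point energy of a further step of the class at its electronic reaction energy plus 3.1 kcal/mol, margin 1.0 kcal/mol, as far as that range reaches from the median; such a margin covers the correction alone and says nothing of how accurate either reaction energy is. For this step the count of molecules alone leads to -41.9 kcal/mol, the calculation to -43.3 kcal/mol: a gap of 1.4 kcal/mol, outside the count's margin of 1.1 kcal/mol. With the class's median, -46.4 kcal/mol plus 3.1 kcal/mol, the estimate for this step, -43.3 kcal/mol, meets the computed value to the tenth; of the two the class's rule lands nearer. This step's electronic reaction energy is better taken from ωB97M-V/def2-TZVP, which on the same geometries gives -54.4 kcal/mol.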